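`C/[N:2]=[N+:9](\C)[N-:7]C(=O)C(F)(F)F.C[CH:8]=[CH2:3]>>C[N:2]1[N:9](C)[N:7](C(=O)C(F)(F)F)[CH2:3][C@@H:8]1C`

`C/[N:2]=[N+:9](\C)[N-:7]C(=O)C(F)(F)F.C[Se][CH:8]=[CH2:3]>>C[Se][C@@H:8]1[N:2](C)[N:9](C)[N:7](C(=O)C(F)(F)F)[CH2:3]1`

Taken from left to right as drawn, the one reaction is a 1,3-dipolar cycloaddition of an azimine to an alkene and so is the other.

The one change between the two drawings is the group on C8 of the alkene: the methyl member has a methyl group there, and the methylseleno member has a methylseleno group, bonded to C8 through its selenium. The left-hand side of each reaction holds the azimine and that member's alkene as two separate molecules. The azimine is a chain of three nitrogens, N2, N9 and N7. N2 carries a methyl group and has a double bond to N9, N9 carries a methyl group and a formal positive charge, and N7 carries a trifluoroacetyl group and a formal negative charge. The alkene has its double bond between C8 and C3, and C3 is a bare methylene end.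

The right-hand side of each reaction is one molecule with a ring of five atoms: N2, N9, N7, C3 and C8. In both members N2-C8 forms and N7-C3 forms, and these two new bonds close the ring. N2-N9 drops to a single bond, and C8-C3 drops to a single bond. The formal charges on N9 and N7 are gone.

The changed group sits on C8 on both sides, directly on an atom whose bonds change. On the left-hand side C8 is an alkene carbon, and on the right-hand side it is a ring carbon bonded to N2 and C3.

Reactants and products keep their gas-phase structures, and the solvent model is applied to these in a single-point calculation; for both members the reaction energy is taken between the separate, relaxed molecules of the two sides, right-hand side less left-hand side; what is compared throughout is the electronic reaction energy at B3LYP-D3(BJ)/def2-SVP; two reaction energies within 1.0 kcal/mol of each other are too close to call; otherwise the more negative one is named as the lower.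

Taken in the gas phase, the reaction energy is -44.8 kcal/mol in the methyl member's case and -45.2 kcal/mol in the methylseleno member's: a difference of 0.4 kcal/mol, too close to call.

For the reaction energy in a conductor-like polarizable continuum model of acetonitrile the calculation returns -39.1 kcal/mol for the methyl member and -37.2 kcal/mol for the methylseleno member; the difference comes to 1.9 kcal/mol, and the lower value belongs to the methyl member.

The difference, the methylseleno member's reaction energy less the methyl member's, is what a formal exchange would cost or give: the methylseleno member's reaction forwards together with the methyl member's backwards.

On going from the gas phase to the conductor-like model of acetonitrile the reaction energy of the methyl member shifts by +5.7 kcal/mol, the one of the methylseleno member by +8.0 kcal/mol; that takes the difference from -0.4 kcal/mol to +1.9 kcal/mol: a change of 2.3 kcal/mol.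

Within the class (289 counted pairs from 214 reactions), 1.0 kcal/mol is the median size of a difference's change, 6.1 kcal/mol that of a reaction energy's shift; in eight pairs out of ten the change is 1.7 kcal/mol or less; a lower member is named in the gas phase in 224 pairs; in the conductor-like model of acetonitrile that member stays lower in 193, gives way in 1, and the call is too close in 30; this pair was itself counted.

In the case of one more pair from this class, take the difference in the conductor-like model of acetonitrile to be its value in the gas phase: within 1.7 kcal/mol of that value eight times out of ten; the ranking is kept in 193 of 224 ranked pairs; one reaction energy alone shifts by 6.1 kcal/mol in the median, at least double the 1.0 kcal/mol of a difference; the counts compare one setting with the other and give no verdict on the continuum model.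

This pair: a change of 2.3 kcal/mol in the difference, outside the 1.7 kcal/mol that covers eight pairs in ten; and a ranking is possible in the conductor-like model of acetonitrile (the methyl member lower) but not in the gas phase.

How often such an estimate holds was counted on some computed cases of the class; for further cases it may hold less often.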